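`[CH:3]#[N+:6][CH2-:2].C[C:8]([N+](=O)[O-])=[CH2:9]`

The single change between the two reactions is the group on C8: the nitro member starts from `[CH2:9]=[C:8](C)[N+](=O)[O-]`, the formyl member from `[CH2:9]=[C:8](C)C=O`. Apart from that group, the partner is the same in both, with a methyl group on C8 and C9 as a methylene end. Both react with `[CH:3]#[N+:6][CH2-:2]`, in which C3 bears one hydrogen and is tied by a triple bond to the positively charged N6, while C2 is a methylene end with the formal negative charge. The nitro member is written `[CH:3]#[N+:6][CH2-:2].C[C:8]([N+](=O)[O-])=[CH2:9]>>C[C@:8]1([N+](=O)[O-])[CH:3]=[N:6][CH2:2][CH2:9]1`, and the formyl member `[CH:3]#[N+:6][CH2-:2].C[C:8](C=O)=[CH2:9]>>C[C@@:8]1(C=O)[CH:3]=[N:6][CH2:2][CH2:9]1`. Two bonds form, C3-C8 and C2-C9, while C3-N6 goes from a triple to a double bond and C8-C9 drops to a single bond. The drawn product is a five-membered ring holding one nitrogen and four carbons. The varied group therefore sits directly on an atom that gains a bond, and C9, its neighbour, gains the other one.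

This opens several questions. What does the exchange of the group do to the barrier? Does it reach only the bond that ends at C8, or also C2-C9, one atom along? What charge does C8 carry on the way, and where does the step end?

The energies need a convention: unless something else is named, an energy here is an electronic energy at ωB97M-V/def2-TZVP on geometries from B3LYP-D3(BJ)/def2-SVP in the gas phase, and a barrier is counted from the separated molecules. In the calculation, from the formyl member to the nitro member the barrier in electronic energy above the separated molecules at ωB97M-V/def2-TZVP//B3LYP-D3(BJ)/def2-SVP in the gas phase goes down by 1.6 kcal/mol, from 3.8 kcal/mol to 2.2 kcal/mol. For the saddle points, a second convention applies: by bond order is meant the Wiberg bond order in the IAO basis, by charge the IAO charge, at B3LYP-D3(BJ)/def2-SVP. Looking at these two structures, the transition state is early in both members.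

The bond on the atom that carries the group comes up for inspection next. How long is C3-C8 in each member? Here C3-C8 at the transition state of the formyl member, 2.54 Å, is longer than that bond at the transition state of the nitro member, 2.48 Å. And what of C2-C9 and the atoms away from the group? On these, the two members are about the same in the C2-C9 distance, the charge on C3, the charge on C2 and the charge on C9, all at the transition state. How do the two new bonds stand against each other within one member? The optimised nitro structure has this answer: C2-C9 at the transition state of the nitro member, 2.38 Å, is shorter than C3-C8, 2.48 Å. In the other member, C3-C8 at the transition state of the formyl member, 2.54 Å, is longer than C2-C9, 2.37 Å.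

C8 itself remains to be examined, the atom where the group was exchanged. What charge does it hold at the saddle point? Here the charge on C8 at the transition state of the formyl member, -0.03 e, is more negative than that at the transition state of the nitro member, 0.04 e.

Where does each path end? Both end in the closed ring, and the reaction energy in electronic energy between the separate, relaxed molecules of the two sides at ωB97M-V/def2-TZVP//B3LYP-D3(BJ)/def2-SVP in the gas phase for the nitro member, -75.9 kcal/mol, is lower than that for the formyl member, -71.4 kcal/mol.

A second pair of barriers closes the comparison: the barrier in electronic energy above the separated molecules at B3LYP-D3(BJ)/def2-SVP in the gas phase for the formyl member, 0.9 kcal/mol, is higher than that for the nitro member, -0.7 kcal/mol.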